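`COC[C@@H:4]1[CH:5]=[CH:2][CH2:3][O:9][S@:8]1=O>>COC/[CH:4]=[CH:5]/[CH:2]=[CH2:3].O=[S:8]=[O:9]`

`O=[S@:8]1[O:9][CH2:3][CH:2]=[CH:5][C@@H:4]1c1ccc(Br)cc1>>O=[S:8]=[O:9].Brc1ccc(/[CH:4]=[CH:5]/[CH:2]=[CH2:3])cc1`

Taken from left to right as drawn, the one reaction is a retro-hetero-Diels-Alder loss of sulfur dioxide from a sultine to a diene and so is the other.

The single change between the two structures is the group on C4: a methoxymethyl group in the methoxymethyl member, a 4-bromophenyl group in the 4-bromophenyl member. On the left-hand side of each reaction stands one molecule, a six-membered ring of C4, C5, C2, C3, O9 and S8, with a double bond between C5 and C2 and an oxygen outside the ring doubly bonded to S8. On the right-hand side stand two molecules: the open-chain diene, with the carbon chain C4, C5, C2, C3, and sulfur dioxide, which holds S8 and O9. Two ring bonds are gone: C4-S8 breaks and C3-O9 breaks. Of the ring bonds that remain, C4-C5, C2-C3 and O9-S8 each rise to a double bond, and C5-C2 drops to a single bond. On both sides the group stands directly on C4, an atom whose bonds change; on the right-hand side C4 is the substituted end of the diene and C3 the methylene end. In the methoxymethyl member the ether oxygen lies two bonds from C4; in the 4-bromophenyl member the bromine lies five bonds from C4.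

Lower means further towards the negative; at 1.0 kcal/mol or less apart, two reaction energies are too close to call; one definition serves both members: right-hand side less left-hand side, taken between the separate, relaxed molecules of the two sides; the reaction energies compared are electronic ones, from the single level B3LYP-D3(BJ)/def2-SVP; in the solvent model no structure is relaxed again: reactants and products stand as optimised in the gas phase.

Taken in the gas phase, the reaction energy is 15.2 kcal/mol in the methoxymethyl member's case and 11.4 kcal/mol in the 4-bromophenyl member's; the two differ by 3.8 kcal/mol, with the 4-bromophenyl member the lower.

The reaction energies in a conductor-like polarizable continuum model of toluene are 15.3 kcal/mol (the methoxymethyl member) and 11.4 kcal/mol (the 4-bromophenyl member); the two differ by 3.9 kcal/mol, with the 4-bromophenyl member the lower.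

Subtracting the methoxymethyl member's reaction energy from the 4-bromophenyl member's gives the energy of a formal exchange: the 4-bromophenyl member's reaction forwards, the methoxymethyl member's backwards.

On going from the gas phase to the conductor-like model of toluene the reaction energy of the methoxymethyl member shifts by +0.1 kcal/mol, the one of the 4-bromophenyl member by 0.0 kcal/mol; the difference between the two changes by 0.1 kcal/mol, from -3.8 kcal/mol to -3.9 kcal/mol.

The count for this class covers 240 pairs built from 221 reactions: the median sizes are 0.3 kcal/mol for the shift of a reaction energy and 0.2 kcal/mol for the change of a difference; in eight pairs out of ten the change stays at 0.4 kcal/mol or less; for the 132 pairs that can be ranked in the gas phase, the ranking in the conductor-like model of toluene is the same in 125, reversed in none and too close to call in 7; that count includes this pair.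

Looking ahead to the next pair of this class, the difference in the gas phase serves as the estimate in the conductor-like model of toluene, to within 0.4 kcal/mol eight times out of ten; in 125 of the 132 ranked pairs the lower member stays the same; single reaction energies are shifted more, but less than twice as much: 0.3 kcal/mol against 0.2 kcal/mol in the median; whether the continuum model is right in itself, these counts do not say.

In this pair the difference changes by 0.1 kcal/mol, within the rule's 0.4 kcal/mol; the ranking is the same both times: the 4-bromophenyl member lies lower in the gas phase and in the conductor-like model of toluene.

How often such an estimate holds was counted on some computed cases of the class; for further cases it may hold less often.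

A basis as small as def2-SVP describes oxidised sulfur poorly. On the same geometries the more reliable ωB97M-V/def2-TZVP gives gas-phase reaction energies of +8.7 kcal/mol for the methoxymethyl member and +6.2 kcal/mol for the 4-bromophenyl member.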